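`Cl[C:8]([CH:7]=[CH2:1])=[CH2:4].O=C1OCC[C:9]1=[CH2:6]`

If I put a chloro group in place of the methyl group on C8 of the diene, what happens to the barrier of this cycloaddition?

Good question, and we can begin with what the drawings show. The chloro diene is `[CH2:1]=[CH:7][C:8](=[CH2:4])Cl`, the methyl diene is `[CH2:1]=[CH:7][C:8](=[CH2:4])C`, and both meet the same partner, `[CH2:6]=[C:9]1CCOC1=O`. In that partner, C9 is a ring carbon next to the carbonyl carbon of the lactone, and C6 is the methylene end attached to C9. In each diene, C1 and C4 are the two ends, while C7 and C8 are the inner carbons. Two bonds form, C1-C6 and C4-C9. C7-C8 rises to a double bond, while C1-C7, C4-C8 and C6-C9 drop to single bonds. The group that varies sits on C8, an atom that forms neither new bond, and C8 stands right next to C4, an atom that does. The drawn products are `O=C1OCC[C@]12CCC=C(Cl)C2` and `CC1=CCC[C@@]2(CCOC2=O)C1`, each with a new six-membered ring that shares one carbon with the lactone ring.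

Now, what might one guess from the structures alone? The forecaster expected the methyl group to donate electrons and raise the highest occupied orbital of the diene. The forecaster reasoned that this would improve the match with the empty orbital of the partner. The forecaster thought that chlorine would lower that occupied orbital through its inductive pull. The forecaster concluded that the methyl member would have the lower barrier. It guessed the size of the gap as well.

Energies are given in electronic energy at ωB97M-V/def2-TZVP//B3LYP-D3(BJ)/def2-SVP in the gas phase, unless something else is named, and a barrier is counted from the separated molecules. The blind forecast that the methyl member would have the lower barrier does not hold: the barrier in electronic energy above the separated molecules at ωB97M-V/def2-TZVP//B3LYP-D3(BJ)/def2-SVP in the gas phase for the chloro member, 16.6 kcal/mol, is lower than that for the methyl member, 17.9 kcal/mol. As for the size of the gap, the blind forecast of 1.5 kcal/mol for the gap by which the methyl member would lie below the other, both barriers taken in electronic energy above the separated molecules at ωB97M-V/def2-TZVP//B3LYP-D3(BJ)/def2-SVP in the gas phase, came out 2.8 kcal/mol too large. In the calculation, with the group on C8 as the one change between the two reactions, the barrier in electronic energy above the separated molecules at ωB97M-V/def2-TZVP//B3LYP-D3(BJ)/def2-SVP in the gas phase of the chloro member lies 1.3 kcal/mol below that of the methyl member.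

Next, look inside each transition state. Charges are IAO charges and bond orders are Wiberg bond orders in the IAO basis, at B3LYP-D3(BJ)/def2-SVP. C4 stands next to C8. The bonds to ask about are C4-C9 and C1-C6. C1-C6 is further along than C4-C9 at the transition state of the methyl member. Across the pair, the two members are about the same in the mean share of their change in bond order that the two forming bonds have made, the charge on C1, the charge on C4, the charge on C6, the charge on C9 and the synchronicity, all at the transition state. Along the reaction path, the transition state is early in both members.

Where does the step end? On the computed product side, the reaction energy in electronic energy between the separate, relaxed molecules of the two sides at ωB97M-V/def2-TZVP//B3LYP-D3(BJ)/def2-SVP in the gas phase for the methyl member, -48.5 kcal/mol, and that for the chloro member, -48.0 kcal/mol, are about the same. Finally, with the method that also supplied the geometries, the barrier in electronic energy above the separated molecules at B3LYP-D3(BJ)/def2-SVP in the gas phase for the methyl member, 11.1 kcal/mol, is higher than that for the chloro member, 9.6 kcal/mol.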